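The ring in which the bonds change appears in the reaction as drawn, `Cl[C:4](=[CH2:7])[CH:3]=[O:9].C1C[CH:2]=[CH:1]1>>Cl[C:4]1=[CH:3][O:9][C@@H:2]2CC[C@@H:1]2[CH2:7]1`. As drawn, from left to right, this step is a hetero-Diels-Alder reaction of a heterodiene with an alkene. Six atoms make up that ring: C7, C4, C3 and O9 come from the heterodiene `[CH2:7]=[C:4](Cl)[CH:3]=[O:9]`, and C1 and C2 from the alkene `[CH:2]1=[CH:1]CC1`, which is cyclobutene. In the heterodiene, C7-C4 and C3-O9 are the two double bonds, and a single bond joins C4 to C3. C7 is a methylene end, C4 bears the chlorine atom, C3 bears one hydrogen atom, and O9 is the carbonyl oxygen. In the alkene, C1 and C2 are the two doubly bonded carbons of a four-membered ring, each bearing one hydrogen atom. The product `Cl[C:4]1=[CH:3][O:9][C@@H:2]2CC[C@@H:1]2[CH2:7]1` is a single molecule with two rings: a six-membered ring containing O9, fused to the four-membered ring along C1-C2. Two bonds form, C7-C1 and O9-C2. C7-C4, C3-O9 and C1-C2 each drop to a single bond, and C4-C3 rises to a double bond. In the product, the chlorine atom stands on that new double bond, at C4. Throughout this class two molecules become one; energies, geometries and harmonic frequencies alike come from B3LYP-D3(BJ)/def2-SVP, gas phase; each reaction energy is the difference between the separate, relaxed molecules of the two sides: what the product side has, less what the reactant side has. The electronic reaction energy of this step, -38.1 kcal/mol, becomes -32.2 kcal/mol with zero-point energy: the correction amounts to +5.9 kcal/mol. Zero-point energy is what vibrations hold even at absolute zero; two molecules end as one, so free motion has turned into further vibrations, and the product side holds more zero-point energy. Over 22,029 computed steps of every class in which two molecules become one (up to 28 non-hydrogen atoms), the corrections have their median at +4.5 kcal/mol; +3.4 kcal/mol to +5.6 kcal/mol holds four in five; where no class is known, add 4.5 kcal/mol to the electronic reaction energy and keep a margin of 1.1 kcal/mol. That count is mostly of cycloadditions, though, and a whole class of any kind can lie outside its margin. Set apart as this class, 174 counted steps show a median correction of +5.3 kcal/mol, with +4.9 kcal/mol to +6.0 kcal/mol for four in five; this step lies inside that range. Knowing the class sharpens the estimate: add 5.3 kcal/mol to the electronic reaction energy of a further step to reach the one with zero-point energy, margin 0.7 kcal/mol, as far as that range reaches from the median; neither margin says how accurate a reaction energy is at this level: each measures the spread of the correction. For this step the count of molecules alone leads to -33.6 kcal/mol, the calculation to -32.2 kcal/mol: a gap of 1.4 kcal/mol, outside the count's margin of 1.1 kcal/mol. The class's rule yields -38.1 kcal/mol plus 5.3 kcal/mol, that is -32.8 kcal/mol, and leaves 0.6 kcal/mol to the computed -32.2 kcal/mol: inside the class's margin of 0.7 kcal/mol; of the two the class's rule lands nearer.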